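What can be read off the drawings before anything is computed? In the furan `CC[c:5]1o[cH:3][cH:1][cH:4]1`, C5 bears the ethyl group and C3 bears a hydrogen, and both stand next to the ring oxygen. C4 is the ring neighbour of C5, and C1 is the ring neighbour of C3. In `C[N:9]=[O:2]`, N9 bears the methyl group and O2 bears no group at all.

Which bonds have to form? Two new bonds join the molecules, and there are two ways of pairing the ends. On the ortho paths C5-N9 and C3-O2 form, as in `CC[c:5]1o[cH:3][cH:1][cH:4]1.C[N:9]=[O:2]>>CC[C@@:5]12O[C@@H:3]([CH:1]=[CH:4]1)[O:2][N:9]2C`. On the meta paths C3-N9 and C5-O2 form, as in `CC[c:5]1o[cH:3][cH:1][cH:4]1.C[N:9]=[O:2]>>CC[C@@:5]12O[C@@H:3]([CH:1]=[CH:4]1)[N:9](C)[O:2]2`. Either way N9-O2 drops to a single bond, C1-C4 rises to a double bond, and C3-C1 and C4-C5 drop to single bonds. The reacting atoms form a ring of six atoms on every path. Each pairing comes as an endo and an exo path, four paths in all: endo ortho, exo ortho, exo meta and endo meta.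

What would one expect from the structures alone? The forecaster reasoned that the nitrogen would be the more electrophilic end. It reasoned that the ethyl group would push electron density toward C3. The strongest early bond should then join N9 to C3, with O2 closing onto C5. The forecaster expected both ortho paths to lie above both meta paths. It reasoned that the methyl group would have to pass over the diene in the endo approach. The exo path should then lie below the endo path in each pair. The barriers should thus rise from the exo meta path through the endo meta path and the exo ortho path to the endo ortho path.

In the calculation, barriers are counted from the separated molecules; unless something else is named they are given in electronic energy, in the gas phase, at ωB97M-V/def2-TZVP//B3LYP-D3(BJ)/def2-SVP. On the sequence of the four paths: the blind forecast that the barriers would rise in the order the exo meta path, the endo meta path, the exo ortho path and the endo ortho path does not hold: in rising order of the barrier in electronic energy above the separated molecules at ωB97M-V/def2-TZVP//B3LYP-D3(BJ)/def2-SVP in the gas phase: the endo meta path, 16.2 kcal/mol, and the endo ortho path, 16.7 kcal/mol, about the same; the exo meta path, 19.8 kcal/mol; the exo ortho path, 22.1 kcal/mol.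

Can the two endo paths be told apart? The barrier in electronic energy above the separated molecules at ωB97M-V/def2-TZVP//B3LYP-D3(BJ)/def2-SVP in the gas phase of the endo meta path and that of the endo ortho path lie 0.5 kcal/mol apart, which counts as about the same. For this pair, the endo meta path and the endo ortho path lie too close to name a winner. How do the exo paths stand against the endo meta path? The barrier in electronic energy above the separated molecules at ωB97M-V/def2-TZVP//B3LYP-D3(BJ)/def2-SVP in the gas phase of the exo meta path lies 3.6 kcal/mol above that of the endo meta path. For the other exo path, the barrier in electronic energy above the separated molecules at ωB97M-V/def2-TZVP//B3LYP-D3(BJ)/def2-SVP in the gas phase of the exo ortho path lies 5.9 kcal/mol above that of the endo meta path.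

What has to be known next is how far each new bond has come at the saddle point. For that question, by bond order is meant the Wiberg bond order in the IAO basis, by charge the IAO charge, at B3LYP-D3(BJ)/def2-SVP. The transition state is central in all four paths. Do the two new bonds keep pace? At the transition state of the endo ortho path, C3-O2 is less advanced than C5-N9. In figures, C5-N9 stands at 75% of its change in bond order at the transition state of the endo ortho path, and C3-O2 stands at 40% of its change in bond order. And with the other pairing of ends? C3-N9 is further along than C5-O2 at the transition state of the endo meta path. Here C3-N9 stands at 74% of its change in bond order at the transition state of the endo meta path, and C5-O2 stands at 36% of its change in bond order. Do the exo paths differ from this? At the transition state of the exo meta path, C5-O2 is less advanced than C3-N9. The figures are that C3-N9 stands at 63% of its change in bond order at the transition state of the exo meta path, and C5-O2 stands at 37% of its change in bond order. The last path to check is exo ortho. At the transition state of the exo ortho path, C5-N9 is further along than C3-O2. There C5-N9 stands at 67% of its change in bond order at the transition state of the exo ortho path, and C3-O2 stands at 40% of its change in bond order.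

Where does the charge sit on the two endo paths? The calculation finds 0.28 e on C5 at the transition state of the endo ortho path, 0.15 e on C3 and -0.39 e on O2. Its counterpart has 0.30 e on C5 at the transition state of the endo meta path, 0.14 e on C3 and -0.41 e on O2.

Does the reaction energy go along with the barrier here?

Among the four paths, in two of the three pairs that differ in both, the lower barrier in electronic energy above the separated molecules at ωB97M-V/def2-TZVP//B3LYP-D3(BJ)/def2-SVP in the gas phase goes with the lower reaction energy between the separate, relaxed molecules of the two sides, in the other one with the higher: the two do not go one way together; in two further pairs the barrier differs though the reaction energy does not.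

Path by path, in rising order of the reaction energy in electronic energy between the separate, relaxed molecules of the two sides at ωB97M-V/def2-TZVP//B3LYP-D3(BJ)/def2-SVP in the gas phase: the endo meta path, -9.5 kcal/mol, and the exo meta path, -9.5 kcal/mol, about the same; the endo ortho path, -6.7 kcal/mol, and the exo ortho path, -6.7 kcal/mol, about the same.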